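`COC[C@@H:5]1[CH:9]=[CH:7][CH2:8][O:3][S@:1]1=O>>COC/[CH:5]=[CH:9]/[CH:7]=[CH2:8].O=[S:1]=[O:3]`

`O=[S@:1]1[O:3][CH2:8][CH:7]=[CH:9][C@@H:5]1c1ccc(Cl)cc1>>O=[S:1]=[O:3].Clc1ccc(/[CH:5]=[CH:9]/[CH:7]=[CH2:8])cc1`

As drawn, from left to right, either reaction is a retro-hetero-Diels-Alder loss of sulfur dioxide from a sultine to a diene.

The two sultines differ in a single group, the one on C5: the methoxymethyl member bears a methoxymethyl group there, the 4-chlorophenyl member a 4-chlorophenyl group. Each molecule is a six-membered ring of S1, C5, C9, C7, C8 and O3, in that order, closed by the O3-S1 bond. S1 also carries an exocyclic oxygen, C9 and C7 share the ring's double bond, and C8 is a methylene carbon bonded to O3. In both reactions two bonds break, C5-S1 and C8-O3, and no pair of atoms that stands apart in the ring becomes bonded. C5-C9 rises to a double bond, C7-C8 rises to a double bond, C9-C7 drops to a single bond, and O3-S1 rises to a double bond. The changed group sits directly on C5, a reacting atom that loses its bond to S1. In the methoxymethyl member it reaches C5 through a methylene carbon that carries the ether oxygen; in the 4-chlorophenyl member C5 is bonded to a carbon of the benzene ring, with chlorine at the para position. The products are sulfur dioxide, which holds S1 and O3, and a diene with the chain C5, C9, C7, C8. The group stays on C5, at the end of the diene opposite the terminal methylene C8.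

The numbers compared are barriers at B3LYP-D3(BJ)/def2-SVP in the gas phase; the zero of both barriers is the reactant at its lowest located minimum; no lower barrier is named where the two lie within 1.0 kcal/mol; the geometries come from B3LYP-D3(BJ)/def2-SVP for both kinds of energy, the harmonic frequencies from the same level; the free energies are for 298.15 K, each molecule taken as an ideal gas at 1 atm.

In electronic energy the barrier is 20.7 kcal/mol for the methoxymethyl member and 17.7 kcal/mol for the 4-chlorophenyl member: the two lie 3.0 kcal/mol apart, and the 4-chlorophenyl member has the lower barrier.

The barriers in free energy are 18.4 kcal/mol for the methoxymethyl member and 15.8 kcal/mol for the 4-chlorophenyl member; the 4-chlorophenyl member's is the lower by 2.6 kcal/mol.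

Between electronic energy and free energy the two barriers move by -2.3 kcal/mol (the methoxymethyl member) and -1.9 kcal/mol (the 4-chlorophenyl member); with its sign, as the 4-chlorophenyl member's barrier less the methoxymethyl member's, the gap reads -3.0 kcal/mol and then -2.6 kcal/mol: a move of 0.4 kcal/mol.

Among 289 counted pairs that 249 reactions of the class form, barriers move by 1.9 kcal/mol in the median, gaps by 0.3 kcal/mol, each taken without its sign; in eight of ten pairs the gap moves by 0.6 kcal/mol at most; where the gap is called in electronic energy, in 148 pairs, the order holds in free energy in 138, turns in none and is too close to call in 10; this pair is one of those counted.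

As for a further pair of this class, the gap in electronic energy carries over to free energy as it is, within 0.6 kcal/mol in eight cases of ten; the barriers themselves move at least twice as far: 1.9 kcal/mol in the median against 0.3 kcal/mol; what is counted is what the change of the kind of energy does to a pair's gap, not the error of the harmonic treatment.

Worked on this pair: a move of 0.4 kcal/mol, within the allowance of 0.6 kcal/mol; the 4-chlorophenyl member has the lower barrier in electronic energy and in free energy alike: the order holds.

How often such an estimate holds was counted on some computed cases of the class; for further cases it may hold less often.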